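Read from `[CH2:2]=[S+:4][O-:1].FC(F)[C:6]1=[CH:8]CCC1>>FC(F)[C@@:6]12CCC[C@@H:8]1[O:1][S:4][CH2:2]2`, the new bonds are C2-C6 and O1-C8; gone are the double bonds C2-S4 and C6-C8, each of which drops to a single bond. The step drawn here, read from left to right, is a 1,3-dipolar cycloaddition of a sulfine (a thiocarbonyl oxide) to an alkene. The ring that holds the reacting double bond sits under the dipole's middle atom, and the group on that ring's reacting carbon points away from that atom. The sulfine on the left is a chain of three atoms: C2, a methylene carbon, is double-bonded to S4, which bears a formal positive charge, and S4 is singly bonded to O1, which bears a formal negative charge. The alkene is a cyclopentene, a five-membered carbocycle whose double bond joins C6 and C8. C6 bears a difluoromethyl group, and C8 bears one hydrogen. On the right, the two molecules are a single bicycle with no formal charges. A new five-membered ring runs through C2, S4, O1, C8 and C6, and it shares C6 and C8 with the carbocycle. S4 is bonded to C2 and O1 alone. C6 carries C2, the difluoromethyl group, C8 and a ring methylene carbon; C8 carries O1, its hydrogen, C6 and a ring methylene carbon. Both C6 and C8 are drawn as stereocentres with a defined configuration. A reaction energy is the difference between the separate, relaxed molecules of the two sides; all energies are electronic energies in the gas phase; the geometries come from B3LYP-D3(BJ)/def2-SVP and stay the same at both levels. This step's reaction energy reads -49.8 kcal/mol at B3LYP-D3(BJ)/def2-SVP and -30.8 kcal/mol at B3LYP-D3(BJ)/def2-TZVP: the reaction energy shifts by +19.0 kcal/mol. Within the class, over 512 counted steps, the shift has its median at +18.3 kcal/mol; +17.3 kcal/mol to +19.8 kcal/mol holds eight of ten; this step is not among those counted; it lies inside that span. On a further step of the class, add 18.3 kcal/mol to its reaction energy at B3LYP-D3(BJ)/def2-SVP to estimate the one at B3LYP-D3(BJ)/def2-TZVP; 1.5 kcal/mol is the margin (how far that span reaches from its median); the margin tells how well the one level can stand in for the other in this class, not how accurate either is. This step by the rule: -49.8 kcal/mol plus 18.3 kcal/mol comes to -31.5 kcal/mol; the value computed at B3LYP-D3(BJ)/def2-TZVP is -30.8 kcal/mol; the two values lie 0.7 kcal/mol apart, inside the margin.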